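Two bonds have to be made in `C/[C:6](c1c(F)c(F)c(F)c(F)c1F)=[S+:3]\[O-:7].FC(F)(F)[C:1]#[CH:9]>>C[C@@:6]1(c2c(F)c(F)c(F)c(F)c2F)[S:3][O:7][C:1](C(F)(F)F)=[CH:9]1`: C6-C9 and O7-C1. No bond is drawn as cut outright, but C6-S3 drops to a single bond, and the triple bond C9-C1 of the alkyne is drawn as a double bond on the product side. The step drawn here, read from left to right, is a 1,3-dipolar cycloaddition of a sulfine (a thiocarbonyl oxide) to an alkyne.

In the sulfine, C6 carries a methyl group and a pentafluorophenyl ring and is double-bonded to S3; S3 bears a positive formal charge and is joined to O7, which bears a negative one. The alkyne has a hydrogen on its terminal carbon C9 and a trifluoromethyl group on C1. Four atoms meet in new bonds, C6 and C9 on one side, O7 and C1 on the other, while S3 lies between C6 and O7 in the chain of the sulfine. The product `C[C@:6]1(c2c(F)c(F)c(F)c(F)c2F)[CH:9]=[C:1](C(F)(F)F)[O:7][S:3]1` holds a five-membered ring and no formal charges. Around that ring the atoms run C6, S3, O7, C1, C9, with a double bond between C1 and C9. C9 is joined to C6 and C1 to O7, so the trifluoromethyl group stands next to O7 and the hydrogen-bearing carbon next to C6. C6 ends up with four different neighbours: the methyl group, the pentafluorophenyl ring, S3 and C9.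

What the drawing leaves open is the energy of this crossing and the position of its highest point. The energies here follow one convention: barriers are counted from the complex of the two partners; unless something else is named they are given in electronic energy, in the gas phase, at B3LYP-D3(BJ)/def2-SVP. For the bonds, bond orders are Wiberg bond orders in the IAO basis. Along the path the bonds change in one stage.

Where does the transition state lie? The transition state comes at 38% of the stretch of the path in which the bonds change. How far have the bond changes come at that point? Judged by how far the bond changes have come at the transition state, 30% on average (under 40% early, over 60% late), the transition state is early; the per cent of the stretch says where it lies on the way, which is another measure. How high does it stand? The calculation gives a barrier of 19.0 kcal/mol in electronic energy above the complex of the two partners at B3LYP-D3(BJ)/def2-SVP in the gas phase. Beside it stands a barrier of 26.5 kcal/mol in electronic energy above the complex of the two partners at ωB97M-V/def2-TZVP//B3LYP-D3(BJ)/def2-SVP in the gas phase.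

How do C6-C9 and O7-C1 stand beyond the transition state? At 50% of the stretch of the path in which the bonds change the electronic energy at B3LYP-D3(BJ)/def2-SVP in the gas phase is 16.3 kcal/mol above the complex of the two partners, with C6-C9 at 2.16 Å (bond order 0.50), O7-C1 at 1.92 Å (0.50). The ring atoms S3 and O7 stay joined throughout the drawn change, and C1 keeps its trifluoromethyl group. Then, for the same atoms C6, C9, O7 and C1, at 96% of that stretch the energy is -32.0 kcal/mol, with C6-C9 at 1.67 Å (bond order 0.94), O7-C1 at 1.39 Å (1.02). At 96% of that stretch the path is not yet at its end: the energy there lies 23.6 kcal/mol above the minimum at the product end of the path. The step as drawn carries a -55.6 kcal/mol reaction energy in electronic energy between the minima at the two ends of the path at B3LYP-D3(BJ)/def2-SVP in the gas phase. A basis as small as def2-SVP describes oxidised sulfur poorly. With the geometries unchanged, a better level, ωB97M-V/def2-TZVP, gives this step a reaction energy of -48.2 kcal/mol.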